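`COC(=O)[C:1]#[N+:6][S-:5].CN(c1ccccc1)[C:3]#[N:9]`

Two bonds have to be made, C1-N9 and S5-C3, and no atom pair on the drawing comes apart: `COC(=O)[C:1]#[N+:6][S-:5].CN(c1ccccc1)[C:3]#[N:9]>>COC(=O)[c:1]1[n:6][s:5][c:3](N(C)c2ccccc2)[n:9]1`. Reading the drawing comes ahead of any number, so take the left side one partner at a time. In `COC(=O)[C:1]#[N+:6][S-:5]` the carbon C1 carries the ester group and is triple-bonded to N6, and N6 carries the sulfur S5. The drawing puts a formal plus charge on N6 and a formal minus charge on S5. In `CN([C:3]#[N:9])c1ccccc1` the cyano carbon C3 is joined to a nitrogen that bears a methyl group and a phenyl ring, and C3 is triple-bonded to N9. The sulfur partner brings three ring atoms in a row, C1, N6 and S5, and the cyano partner brings two, C3 and N9.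

On the right, `COC(=O)[c:1]1[n:6][s:5][c:3](N(C)c2ccccc2)[n:9]1` has a five-membered ring of two carbons, two nitrogens and one sulfur. There C1 is joined to N9 and S5 to C3, so the ring is closed. C1-N6 and N9-C3 are triple bonds on the left and ring bonds on the right. The formal charges of the left side are gone, the ester group stays on C1, and the methyl and phenyl groups stay on their nitrogen outside the ring.

The step drawn here, read from left to right, is a 1,3-dipolar cycloaddition of a nitrile sulfide to a cyano group.

For the numbers that come next, the level is B3LYP-D3(BJ)/def2-SVP in the gas phase, the energies are given in electronic energy and a barrier is counted from the complex of the two partners, unless something else is named. Throughout, the bond orders are of Wiberg's kind, in the IAO basis.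

Now the path, from the reactant end onward. Take C1-N9 and S5-C3: the point at 1% of the stretch of the path in which the bonds change has an electronic energy at B3LYP-D3(BJ)/def2-SVP in the gas phase of 10.7 kcal/mol above the complex of the two partners, with 2.36 Å for C1-N9 (bond order 0.08), 3.20 Å for S5-C3 (0.04).

Where does the transition state lie? The transition state is reached at 26% of the stretch of the path in which the bonds change.

How high is the barrier to it? The climb comes out as a 15.5 kcal/mol barrier in electronic energy above the complex of the two partners at B3LYP-D3(BJ)/def2-SVP in the gas phase, and beside it stands a 17.0 kcal/mol barrier in electronic energy above the complex of the two partners at ωB97M-V/def2-TZVP//B3LYP-D3(BJ)/def2-SVP in the gas phase.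

Does that transition state count as early or late? Early or late is judged here by the bond orders: on average the two forming bonds have come 20% of their way at the transition state (early under 40%, late over 60%), which makes it early; the place on the way, in per cent of the stretch, is a second measure.

The path runs in one stage.

Look again at the atom pairs C1 with N9 and S5 with C3: the point at 49% of the stretch of the path in which the bonds change has an electronic energy at B3LYP-D3(BJ)/def2-SVP in the gas phase of 4.0 kcal/mol above the complex of the two partners, with 1.61 Å for C1-N9 (bond order 0.82), 2.67 Å for S5-C3 (0.39). The point at 49% of that stretch is not the path's end: its energy stands 52.9 kcal/mol above the minimum at the product end of the path. The calculation gives a reaction energy of -48.9 kcal/mol in electronic energy between the minima at the two ends of the path at B3LYP-D3(BJ)/def2-SVP in the gas phase. This step's reaction energy is better taken from ωB97M-V/def2-TZVP, which on the same geometries gives -58.4 kcal/mol.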